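How far along its path does the saddle point of this step lie, and where does that stand among steps of its kind?

Let us begin with the drawing, where the groups on and beside the reacting atoms can be read straight off: `CN1[CH2:9][C:1](c2ccc([N+](=O)[O-])cc2)=[C:2](C)[CH2:6]1>>Cn1[cH:9][c:1](-c2ccc([N+](=O)[O-])cc2)[c:2](C)[cH:6]1.[H][H]`. Take the left-hand side, the reactant `C[C:2]1=[C:1](c2ccc([N+](=O)[O-])cc2)[CH2:9]N(C)[CH2:6]1`. Its ring has five atoms, one nitrogen and four carbons. C1 carries a para-nitrophenyl group. C2, the other end of the ring double bond, carries a methyl group. C9 is bonded to C1, C6 is bonded to C2, and each of these two ring carbons holds two hydrogens. The ring nitrogen joins C9 to C6 and carries a methyl group of its own. So the two carbons that give up hydrogen both sit on the nitrogen, and each has a substituted carbon as its other ring neighbour.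

On the right-hand side stand two molecules, `Cc1cn(C)cc1-c1ccc([N+](=O)[O-])cc1` and `[H][H]`.

As drawn, from left to right, this step is a loss of dihydrogen from a five-membered ring (a 1,4-elimination across the ring).

Now follow the named atoms across the arrow. H9-C9 breaks and C6-H6 breaks, which frees H9 and H6. The new bond H9-H6 forms, and it is the one bond of the dihydrogen molecule. That makes three bonds that form or break: one forms and two break. Both hydrogens come from ring carbons, from opposite sides of the nitrogen, and the two methyl groups keep all of theirs.

Inside the ring, three carbon-carbon bonds change their order. C9-C1 rises to a double bond. C2-C6 rises to a double bond. C1-C2 drops to a single bond. So the one ring double bond of the reactant, which joined the two substituted carbons, is replaced by two ring double bonds in the product, each running from a substituted carbon to a carbon on the nitrogen.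

The substituents stay where they were: the para-nitrophenyl group on C1, one methyl group on C2 and the other on the nitrogen. C9 and C6 each keep one hydrogen. The five ring atoms stay joined in the same sequence on both sides of the arrow.

Counted from the minimum at the reactant end of the path, the energies are electronic, at B3LYP-D3(BJ)/def2-SVP in the gas phase; how far a bond has come is measured by the share made of its change in Wiberg bond order from end to end of the path. The barrier comes to 45.3 kcal/mol, the reaction energy to +3.6 kcal/mol. The saddle point has H9-H6 at 1.11 Å (bond order 0.40), H9-C9 at 1.49 Å (bond order 0.49) and C6-H6 at 1.52 Å (bond order 0.47). On the mean the three forming and breaking bonds have come 45% of their way at the saddle point; the 128 steps of its class computed alike show a median of 47%, eight of ten between 45% and 55%: this step lies at the lower edge of that span, within a point of its end. These steps split at their median reaction energy, +10.1 kcal/mol: the less uphill half has its saddle points at a median of 45%, the other half at 48%: in this class the bonds have come less far at the saddle points of the less uphill steps; this step is of the less uphill half. Its class beside two others computed alike, in the order of their median reaction energies; each gives that median and the median of how far the bonds have come at the saddle points: 158 steps of the kind a 1,3-dipolar cycloaddition of an azimine to an alkyne: -51.5 kcal/mol, 30%; 32 steps of the kind a cycloreversion of a primary ozonide to a carbonyl oxide and a carbonyl compound: -10.1 kcal/mol, 54%; this step's own class, 128 steps: +10.1 kcal/mol, 47%. In this step's class the bonds have come within 8 points of the class's median in eight of ten or more of the steps: so much to allow for on a next step of the class; less far the less uphill that next step is.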